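Student: If someone sees only the structures of this reaction, how close can they get to its barrier and its transition state?

Tutor: Let us begin with what the forecaster could see, and what it could not. It could see the two structures, the bonds that change, the level and the medium. Every number of the calculation stayed hidden from it. The reaction as drawn is `O=S(=O)(c1ccccc1)[CH:2]=[N+:4]=[N-:5].CS[C:1]#[CH:9]>>CS[C:1]1=[CH:9][N:5]=[N:4][C@@H:2]1S(=O)(=O)c1ccccc1`. As drawn, from left to right, this step is a 1,3-dipolar cycloaddition of a diazo compound to an alkyne. Partner A is `[N-:5]=[N+:4]=[CH:2]S(=O)(=O)c1ccccc1`, which bears C2, N4 and N5, and partner B is `[CH:9]#[C:1]SC`, which bears C1 and C9.

Read the structures slowly. C2 carries a hydrogen and the phenylsulfonyl group, and it is joined to N4, which is joined to the terminal N5. In the other molecule, C1 carries the methylthio group, and C9 is the terminal carbon with its hydrogen. C2-C1 and N5-C9 form, and the ring of the product has five atoms: C1, C9, N5, N4 and C2. The triple bond between C1 and C9 is drawn as a double bond in the product, and the double bond between C2 and N4 as a single bond.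

Now the forecaster's reasoning. The forecaster reasoned that the phenylsulfonyl group should pull electron density from C2 and make N5 the electrophilic end of the dipole. It reasoned that the methylthio group should donate through its lone pairs and build electron density on C9. The forecaster reasoned that the two partners should interact strongly and that this should keep the barrier down. It expected N5-C9 to be the shorter forming bond at the transition state and C2-C1 the longer one. Both forming bonds should still be long at that point, so the transition state should lie early on the path.

Turn to the geometry of the saddle point, beginning on the carbon side of the ring. The calculation finds a C2-C1 distance of 2.30 Å at the transition state. The forecast of 2.48 Å for C2-C1 came out 0.18 Å too long. On the nitrogen side, the optimised structure has an N5-C9 distance of 2.24 Å. The forecast of 2.20 Å for N5-C9 came out 0.04 Å too short, which counts as a hit. For scale, the closed ring has a C2-C1 distance of 1.50 Å at the product end of the path and an N5-C9 distance of 1.41 Å.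

How far have the bonds come at that point? By bond order is meant the Wiberg bond order in the IAO basis, by charge the IAO charge, at B3LYP-D3(BJ)/def2-SVP. The two new bonds stand at a C2-C1 bond order of 0.28 at the transition state and an N5-C9 bond order of 0.28. Within the old framework of the partners, the same structure has a C2-N4 bond order of 1.30, a C1-C9 bond order of 2.48 and an N5-N4 bond order of 2.28. C2-C1 has covered 27% of the way to its product bond order, and N5-C9 has covered 24% of the way to its product bond order. The two forming bonds have made 26% of their change in bond order on average. The blind forecast that the transition state would be early holds: this is an early transition state.

Two electronic quantities come next. The frontier orbitals of the separate partners compare like this: the gap from the HOMO of partner A to the LUMO of partner B at B3LYP-D3(BJ)/def2-SVP, 6.8 eV, is larger than the gap from the HOMO of partner B to the LUMO of partner A at B3LYP-D3(BJ)/def2-SVP, 3.7 eV. At the saddle point, partner A has given up 0.07 e of charge at the transition state, and partner B has taken up 0.07 e of charge at the transition state.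

That leaves the energies. What follows is electronic energy at ωB97M-V/def2-TZVP on geometries from B3LYP-D3(BJ)/def2-SVP in the gas phase wherever nothing else is named, with each barrier counted from the separated molecules. For the whole step the calculation gives a reaction energy of -57.9 kcal/mol in electronic energy between the separate, relaxed molecules of the two sides at ωB97M-V/def2-TZVP//B3LYP-D3(BJ)/def2-SVP in the gas phase. To see what the climb is made of, split the saddle point into its two partners: the electronic distortion energy of partner A at B3LYP-D3(BJ)/def2-SVP in the gas phase, 18.7 kcal/mol, is larger than that of partner B, 9.2 kcal/mol. The 18.7 kcal/mol of electronic energy to distort partner A, the 9.2 kcal/mol of electronic energy to distort partner B and the electronic interaction energy of -18.1 kcal/mol between them add up to the barrier of 9.8 kcal/mol in electronic energy above the separated molecules at B3LYP-D3(BJ)/def2-SVP in the gas phase. The barrier for the step as a whole is a barrier in electronic energy above the separated molecules at ωB97M-V/def2-TZVP//B3LYP-D3(BJ)/def2-SVP in the gas phase that comes to 16.4 kcal/mol. The blind forecast of 17.0 kcal/mol for the barrier in electronic energy above the separated molecules at ωB97M-V/def2-TZVP//B3LYP-D3(BJ)/def2-SVP in the gas phase came out 0.6 kcal/mol too high, which counts as a hit.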